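Which bonds have to be made and broken in `CC(=O)[C@@:9]1([O:1][C:5](C)=[O:4])CCCC[CH2:8]1>>C[C:5]([OH:4])=[O:1].CC(=O)[C:9]1=[CH:8]CCCC1`? As drawn, from left to right, this step is an ester pyrolysis (syn elimination of an acid from a carboxylic or carbonic ester). One bond forms, H8-O4, and two break, H8-C8 and C9-O1. Three other bonds change their order: C8-C9 rises to a double bond, O1-C5 rises to a double bond, and C5-O4 drops to a single bond. The reactant, `C[C:5](=[O:4])[O:1][C:9]1(C(C)=O)CCCC[CH2:8]1`, is a single molecule built on a ring of six carbons. One ring carbon, C9, carries two substituents and no hydrogen: an acetyl group, attached through its carbonyl carbon, and the oxygen O1 of the ester group. O1 links C9 to C5, the carbonyl carbon of the ester group, and C5 bears the carbonyl oxygen O4 and a methyl group. C8 is a ring methylene group bonded to C9, and H8 is one of its two hydrogens. The acetyl group on C9 and the other four ring methylene groups take part in none of the bonds that change. At the saddle point the reacting atoms H8, C8, C9, O1, C5 and O4 form a ring of six atoms. Two molecules leave the step. In the acid, `C[C:5](=[O:1])[OH:4]`, O4 now bears the former H8 and O1 is the carbonyl oxygen on C5. In the ring product, `CC(=O)[C:9]1=[CH:8]CCCC1`, the new double bond joins C8 and C9; C9 now bears the acetyl group as its one substituent, and C8 bears one hydrogen. Counted from the reactant at its lowest located minimum: electronic energies, gas phase, geometries from B3LYP-D3(BJ)/def2-SVP throughout. 44.1 kcal/mol at B3LYP-D3(BJ)/def2-SVP, 50.2 kcal/mol at ωB97M-V/def2-TZVP: this step's barrier moves by +6.1 kcal/mol between the two. Over 95 steps of the class, computed alike, that change has a median of +4.6 kcal/mol; its middle eight tenths run from +3.4 kcal/mol to +6.2 kcal/mol: this step lies inside that span. What to allow for on a next step of this class computed alike: 1.6 kcal/mol around the barrier at B3LYP-D3(BJ)/def2-SVP with the class's median added, as in eight of ten or more of these steps. This step's own sum, 48.7 kcal/mol, misses its barrier at ωB97M-V/def2-TZVP by 1.5 kcal/mol: within the allowance; with nothing added the two barriers lie 6.1 kcal/mol apart; this step is one of the 95 steps counted.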